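A blind forecast of this step begins from what the drawing offers. The forecaster could see the two structures, the bonds that change, the level and the medium, and it saw no number of the calculation: no energy, no length, no charge.

The reaction as drawn is `C/[N+:3]([CH2-:2])=[CH:8]\C.C/[CH:9]=[CH:7]/CC#N>>C[N:3]1[CH2:2][C@@H:9](C)[C@H:7](CC#N)[C@@H:8]1C`. As drawn, from left to right, this step is a 1,3-dipolar cycloaddition of an azomethine ylide to an alkene. Partner A is `[CH2-:2]/[N+:3](C)=[CH:8]/C`, which bears C2, N3 and C8, and partner B is `C/[CH:9]=[CH:7]/CC#N`, which bears C7 and C9.

Reading the drawing forward, partner A has a methylene end at C2, which holds the negative formal charge. The central nitrogen N3 bears a methyl group and the positive formal charge, and it is drawn double to C8, a carbon that also bears a methyl group. In partner B the double bond joins C7 and C9. C9 bears a methyl group and C7 bears a cyanomethyl group, and the cyano group stands one carbon away from the double bond. In the product, C8-C7 and C2-C9 are new bonds, and they close a five-membered ring of N3, C2, C9, C7 and C8. C7-C9 drops to a single bond, and C8-N3 drops to a single bond as well. The drawing leaves open the height of the barrier and the look of the transition state.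

The forecaster judged partner A a highly reactive dipole with no stabilising group. It reasoned that such a dipole would meet an alkene across a small frontier-orbital gap. The forecaster judged partner B an unactivated alkene because neither of its substituents was in conjugation with the double bond. That lack of activation should raise the barrier only somewhat. The forecaster inferred a figure for the barrier above the complex of the two partners from these points. For the lengths, the forecaster thought C2 more nucleophilic and more accessible than the methyl-bearing C8. It argued that C7 carried the larger substituent of the alkene. C2-C9 should therefore be the shorter of the two forming bonds at the transition state, and C8-C7 should lag behind it. The forecaster reasoned that a very reactive dipole and a strongly exothermic reaction would place the transition state early. Both forming bonds should then still be long at that point.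

For the energies that come now, the level is ωB97M-V/def2-TZVP//B3LYP-D3(BJ)/def2-SVP in the gas phase, the energies are given in electronic energy and a barrier is counted from the complex of the two partners, unless something else is named. The climb from the complex is the first thing to settle. On the geometries optimised at B3LYP-D3(BJ)/def2-SVP, the saddle point's and those of the minima on both sides, the barrier in electronic energy above the complex of the two partners in the gas phase comes to 2.3 kcal/mol at B3LYP-D3(BJ)/def2-SVP, 2.9 kcal/mol at M06-2X/6-31G(d), 4.5 kcal/mol at M06-2X/def2-TZVP, 5.1 kcal/mol at ωB97X-D/def2-TZVP and 4.1 kcal/mol at ωB97M-V/def2-TZVP. The blind forecast of 13.5 kcal/mol for the barrier in electronic energy above the complex of the two partners at ωB97M-V/def2-TZVP//B3LYP-D3(BJ)/def2-SVP in the gas phase turned out 9.4 kcal/mol too high. The whole path carries a -65.2 kcal/mol reaction energy in electronic energy between the minima at the two ends of the path at ωB97M-V/def2-TZVP//B3LYP-D3(BJ)/def2-SVP in the gas phase.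

Attention then turns to the geometry of the two new bonds. The optimised transition state has C8-C7 measuring 2.60 Å at the transition state, and the forecast of 2.36 Å for C8-C7 turned out 0.24 Å too short. For the other new bond the structure gives C2-C9 measuring 2.47 Å; the forecast of 2.22 Å for C2-C9 turned out 0.25 Å too short. C2-C9 at the transition state, 2.47 Å, is shorter than C8-C7, 2.60 Å. In the ring, the calculation has C8-C7 measuring 1.58 Å at the product end of the path and C2-C9 measuring 1.55 Å.

The electronic side of the step comes from charges and bond orders; the charges are IAO charges and the bond orders are of Wiberg's kind, in the IAO basis, at B3LYP-D3(BJ)/def2-SVP. The question of how much charge crosses between the partners comes before that of the bonds. Between the two molecules, partner A has given up 0.14 e of charge at the transition state, and partner B has taken up 0.14 e of charge at the transition state. At the methylene end of partner A the path opens with a charge of -0.39 e on C2 at the reactant end of the path and arrives at a charge of -0.31 e on C2 at the transition state. The opposite terminus of that partner has a charge of -0.21 e on C8 at the reactant end of the path and a charge of -0.14 e on C8 at the transition state. On partner B, the carbon with the cyanomethyl group shows a charge of -0.15 e on C7 at the reactant end of the path and a charge of -0.19 e on C7 at the transition state. The carbon with the methyl group shows a charge of -0.11 e on C9 at the reactant end of the path and a charge of -0.14 e on C9 at the transition state.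

How far the bonds have come is the remaining question of the step. Among the bonds of the two partners, the structure has a bond order of 1.34 for C8-N3, a bond order of 1.66 for C7-C9 and a bond order of 1.32 for C2-N3. The bond order of C8-C7 at the transition state, 0.20, and that of C2-C9, 0.24, are about the same. C8-C7 stands at 20% of its change in bond order at the transition state, and C2-C9 stands at 23% of its change in bond order. The two forming bonds have made 22% of their change in bond order on average. At the transition state, C2-C9 and C8-C7 are about equally far along. The blind forecast that the transition state would be early holds: this is an early transition state.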